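`[CuH:5]<-1<-2(<-[CH2:3]=[CH:1]2Cn2/c(c(=O)[nH]/c(c2=O)=C\CC)=C\c2ccccc2OC)<-[P](C)(CCC[P:4]1(C)C)C`

We begin with the organic partner: an allyl group on a ring nitrogen of a diketopiperazine that also bears a propylidene and a methoxybenzylidene group, with its alkene carbons C1 and C3 both sitting on Cu5. The same copper also holds H5. Here is the step on our board: `[CuH:5]<-1<-2(<-[CH2:3]=[CH:1]2Cn2/c(c(=O)[nH]/c(c2=O)=C\CC)=C\c2ccccc2OC)<-[P](C)(CCC[P:4]1(C)C)C>>[Cu:5]<-1([C@H:1]([CH3:3])Cn2/c(=C\c3ccccc3OC)c(=O)[nH]/c(=C\CC)c2=O)<-[P](C)(C)CCC[P:4]1(C)C`. At the start Cu5 holds bis(dimethylphosphino)propane. Through its phosphorus atoms, P4 among them, that ligand closes a six-membered chelate ring with the metal. In the product C1 is a stereocentre, bonded to Cu5, to its own hydrogen, to the methylene on the ring nitrogen and to C3, now a methyl group. Which atoms move, and which carbon receives H5? As the drawing has it, C3-H5 forms while Cu5-H5 and Cu5-C3 break. What happens here is the shift of a hydride from copper to the end carbon of a bound alkene. The direction of addition was set by the drawing and not found by the calculation, and the direction with Cu5 on C3 is not told here. No other reactive group of the molecule was tried. This is a single step of the cycle, from a complex treated as formed. All three points were computed with paired spins, as a singlet. Behind the energies and structures stands the neural network potential OrbMol v2; OrbMol v2 imitates ωB97M-V/def2-TZVPD; a small network taught at this level on similar steps corrected energies and geometries alike. Now we question the geometry. Has H5 left the metal by the saddle point, and how far is it from C3 there? At the start Cu5-H5 is 1.59 Å, at the saddle point 1.60 Å. C3-H5 moves from 1.67 Å in the transition state to 1.10 Å at the end. Does Cu5 stay on C3 as the hydrogen crosses, and where does the metal finish? Cu5-C3 goes from 2.15 Å at the start to 2.08 Å at the saddle point and to 2.97 Å at the end. Cu5-C1 is 2.00 Å at the end. Does the carbon pair still look like an alkene at the transition state? C1-C3 comes to 1.43 Å at the saddle point, against 1.36 Å at the start and 1.53 Å at the end. Does the chelate stay in place on the way down? Cu5-P4 is 2.25 Å both at the saddle point and at the end. What does the climb cost, and where does the step land? Barriers are counted from the first minimum, as gas-phase electronic energy. The step climbs a 12.5 kcal/mol barrier. The barrier is that of one initial conformer. The step ends 13.1 kcal/mol below its start. Climbing out of that well takes 25.6 kcal/mol for the reverse step. Zero-point energy is not part of the electronic energies, and a hydrogen moves in this step.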